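Notes to self on `Cl[C:9]#[N+:2][O-:1].O=C1C=CC(=O)[CH:8]=[C:4]1Br>>O=C1C=CC(=O)[C@H:8]2[O:1][N:2]=[C:9](Cl)[C@@:4]12Br`. Start with what sits on the reacting atoms. In `Cl[C:9]#[N+:2][O-:1]` the carbon C9 carries a chlorine and is triply bonded to N2, which bears the formal positive charge. O1 is attached to N2 and bears the negative charge. In `O=C1C=CC(=O)[CH:8]=[C:4]1Br` the double bond C4-C8 lies in a six-membered ring, and each of its carbons is attached to a carbonyl carbon. C4 carries the bromine. C8 carries a hydrogen. In the product `O=C1C=CC(=O)[C@H:8]2[O:1][N:2]=[C:9](Cl)[C@@:4]12Br` C9-C4 forms and O1-C8 forms, C9-N2 drops to a double bond, and C4-C8 drops to a single bond. The reacting atoms form a ring of five atoms at the transition state.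

From the structures alone, the forecaster reasoned that an alkene flanked by two carbonyl groups should react readily with this dipole. It reasoned that the chlorine would take back some of that ease, and that the bromine would make the bond to its carbon harder to close. The climb was expected to be low yet still noticeable. For the energy of reaction the forecaster argued that trading two pi bonds for two sigma bonds should release a lot of energy. It thought that the loss of conjugation in the quinone and the fused ring would eat into that release.

Convention for everything below: the level is ωB97M-V/def2-TZVP//B3LYP-D3(BJ)/def2-SVP in the gas phase and the energies are given in electronic energy, unless something else is named; a barrier is counted from the separated molecules. For this saddle point I get a barrier of 8.2 kcal/mol in electronic energy above the separated molecules at ωB97M-V/def2-TZVP//B3LYP-D3(BJ)/def2-SVP in the gas phase. On the height of the climb, the blind forecast of 9.0 kcal/mol for the barrier in electronic energy above the separated molecules at ωB97M-V/def2-TZVP//B3LYP-D3(BJ)/def2-SVP in the gas phase came out 0.8 kcal/mol too high, which counts as a hit. Product side next, where the calculation finds a reaction energy of -47.3 kcal/mol in electronic energy between the separate, relaxed molecules of the two sides at ωB97M-V/def2-TZVP//B3LYP-D3(BJ)/def2-SVP in the gas phase. The blind forecast of -33.0 kcal/mol for the reaction energy in electronic energy between the separate, relaxed molecules of the two sides at ωB97M-V/def2-TZVP//B3LYP-D3(BJ)/def2-SVP in the gas phase came out 14.3 kcal/mol too high.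

Now the same geometries at other levels: on the geometries optimised at B3LYP-D3(BJ)/def2-SVP, the saddle point's and those of the minima on both sides, the barrier in electronic energy above the separated molecules in the gas phase comes to 3.4 kcal/mol at B3LYP-D3(BJ)/def2-SVP, 6.5 kcal/mol at B3LYP-D3(BJ)/def2-TZVP, 12.3 kcal/mol at M06-2X/def2-TZVP and 8.2 kcal/mol at ωB97M-V/def2-TZVP. Against the level of the geometry itself, in electronic energy in the gas phase, the change from B3LYP-D3(BJ)/def2-SVP to B3LYP-D3(BJ)/def2-TZVP//B3LYP-D3(BJ)/def2-SVP raises the barrier, counted from the separated molecules, by 3.1 kcal/mol. With the other functional, in electronic energy in the gas phase, the change from B3LYP-D3(BJ)/def2-SVP to M06-2X/def2-TZVP//B3LYP-D3(BJ)/def2-SVP raises the barrier, counted from the separated molecules, by 8.9 kcal/mol.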